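In `C#[C:7][CH2:3][C:8](N)(O)[C:6](=O)O>>N[C:8](O)=[CH2:3].C#[C:7][C:6](=O)O` the bond to be made is C6-C7, and the bonds to be broken are C8-C6 and C3-C7. This step is classed by the bonds that change in it: a carbon-carbon bond forms, two carbon-carbon bonds break and a carbon-carbon single bond becomes a double bond; the other members are steps that start from one molecule, taken from two public data sets and computed anew, that share this pattern. For the class it counts which bonds change and which of them share an atom, nothing else in the molecule; no member has more than 10 non-hydrogen atoms. The reactant `C#[C:7][CH2:3][C:8](N)(O)[C:6](=O)O` is one open chain of five carbon atoms. C8 is a saturated carbon with four substituents: an amino group, a hydroxyl group, the carboxylic acid carbon C6 and the methylene carbon C3. C6 bears a carbonyl oxygen and a hydroxyl group. C3 holds two hydrogens and links C8 to C7, the inner carbon of a terminal alkyne. At the saddle point the reacting atoms C3, C7, C6 and C8 form a ring of four atoms. The two bonds that break divide the chain into two molecules, one holding C3 and C8, the other holding C6 and C7. In `N[C:8](O)=[CH2:3]`, C8-C3 rises to a double bond: C8 now bears the amino group, the hydroxyl group and the double bond, and C3 is a methylene end. In `C#[C:7][C:6](=O)O`, the new bond gives C7, still part of the alkyne, the carboxylic acid carbon C6 as its substituent. Measured from the minimum at the reactant end of the path, the two barriers share one level, B3LYP-D3(BJ)/def2-SVP in the gas phase, which also gave geometries and harmonic frequencies; in this class one molecule passes through the saddle point. No vibration is ever at rest; what all of them keep at absolute zero is the zero-point energy, and its change enters the barrier. For this step the calculation gives 99.1 kcal/mol in electronic energy and 95.6 kcal/mol with zero-point energy: its correction is -3.5 kcal/mol. -2.8 kcal/mol is the median correction over 406 of the class's steps, and -3.8 kcal/mol to -2.0 kcal/mol holds four in five of them; the step told here lies inside that range. The rule to carry over: electronic barrier less 2.8 kcal/mol gives the barrier with zero-point energy, within 1.0 kcal/mol for at least four in five counted steps. 99.1 kcal/mol less 2.8 kcal/mol leaves 96.3 kcal/mol; computed: 95.6 kcal/mol; the gap, 0.7 kcal/mol, lies inside the margin.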